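`CC/[CH:1]=[N+:8](/C)[O-:7].CC[C:5]#[CH:3]`

C1 carries an ethyl group and a hydrogen and stands double-bonded to N8. N8 carries a methyl group and O7, and the drawing puts a positive charge on N8 and a negative charge on O7. In the other molecule, C5 carries an ethyl group, C3 carries a hydrogen, and a triple bond joins the two. The reaction as drawn is `CC/[CH:1]=[N+:8](/C)[O-:7].CC[C:5]#[CH:3]>>CC[C@H:1]1[N:8](C)[O:7][CH:3]=[C:5]1CC`.

As drawn, from left to right, this step is a 1,3-dipolar cycloaddition of a nitrone to an alkyne.

Two bonds form: C1-C5 and O7-C3. The oxygen goes to the carbon with the hydrogen, and C1 goes to the carbon with the ethyl group. C1-N8 drops to a single bond, and C5-C3 is a double bond in the product. The ring closes with five atoms: C1, N8, O7, C3 and C5. Both formal charges are gone from the drawing of the product, and each ethyl group stays on its carbon.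

How high is the climb to the saddle point that connects these structures? The setting, unless another is named: electronic energy, ωB97M-V/def2-TZVP//B3LYP-D3(BJ)/def2-SVP, the gas phase, with a barrier measured from the separated molecules. For this step the calculation finds a 16.3 kcal/mol barrier at ωB97M-V/def2-TZVP//B3LYP-D3(BJ)/def2-SVP in the gas phase, in electronic energy, above the separated molecules.

Is that the one number to quote, and where else can the count begin? The two molecules also form a complex, and this minimum is a starting point of its own. From there the same saddle point has a 21.5 kcal/mol barrier at ωB97M-V/def2-TZVP//B3LYP-D3(BJ)/def2-SVP in the gas phase, in electronic energy, above the complex of the two partners.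

How far apart do the two starting points lie? As for that gap, counted from the complex of the two partners the barrier in electronic energy at B3LYP-D3(BJ)/def2-SVP in the gas phase is 7.1 kcal/mol higher than counted from the separated molecules. Keep basis-set superposition in mind: with a double-zeta basis, partners that sit close use each other's basis functions, so the complex and the saddle point both come out a few kcal/mol too low relative to the separated molecules.

What happens to the barrier when the geometries stay as they are and the energy alone is taken anew? For this step, one set of structures, the saddle point and the minima on both sides as optimised at B3LYP-D3(BJ)/def2-SVP, gives a barrier in electronic energy above the separated molecules in the gas phase of 11.4 kcal/mol at B3LYP-D3(BJ)/def2-SVP, 13.1 kcal/mol at M06-2X/6-31G(d), 17.8 kcal/mol at M06-2X/def2-TZVP, 14.0 kcal/mol at PBE0-D3(BJ)/def2-TZVP and 16.3 kcal/mol at ωB97M-V/def2-TZVP.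

How does each of these compare with the level at which the structures were optimised? Three comparisons answer this. In the first, set against B3LYP-D3(BJ)/def2-SVP, M06-2X/6-31G(d)//B3LYP-D3(BJ)/def2-SVP raises the barrier, counted from the separated molecules, by 1.7 kcal/mol; both barriers are in electronic energy in the gas phase. In the second, set against B3LYP-D3(BJ)/def2-SVP, M06-2X/def2-TZVP//B3LYP-D3(BJ)/def2-SVP raises the barrier, counted from the separated molecules, by 6.4 kcal/mol; both barriers are in electronic energy in the gas phase. In the third, set against B3LYP-D3(BJ)/def2-SVP, PBE0-D3(BJ)/def2-TZVP//B3LYP-D3(BJ)/def2-SVP raises the barrier, counted from the separated molecules, by 2.6 kcal/mol; both barriers are in electronic energy in the gas phase.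

What does a surrounding medium do to the count? Two media, each in two continuum models, settle this. In the first, the barrier, counted from the separated molecules, rises by 3.6 kcal/mol on the way from the gas phase into a conductor-like polarizable continuum model of acetonitrile, at B3LYP-D3(BJ)/def2-SVP, in electronic energy, and the barrier, counted from the separated molecules, rises by 3.3 kcal/mol on the way from the gas phase into the SMD (solvation model based on density) continuum model of acetonitrile, at B3LYP-D3(BJ)/def2-SVP, in electronic energy. In the second, the barrier, counted from the separated molecules, rises by 2.0 kcal/mol on the way from the gas phase into a conductor-like polarizable continuum model of toluene, at B3LYP-D3(BJ)/def2-SVP, in electronic energy, and the barrier, counted from the separated molecules, rises by 2.2 kcal/mol on the way from the gas phase into the SMD (solvation model based on density) continuum model of toluene, at B3LYP-D3(BJ)/def2-SVP, in electronic energy.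

Where does the step lead, once the ring has closed? The step has a -42.2 kcal/mol reaction energy at ωB97M-V/def2-TZVP//B3LYP-D3(BJ)/def2-SVP in the gas phase, in electronic energy, between the minima at the two ends of the path. It also has a -40.2 kcal/mol reaction energy at B3LYP-D3(BJ)/def2-SVP in the gas phase, in electronic energy, between the minima at the two ends of the path.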